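What do the structures of this step show, and what margin do I keep on a number for a further step like it?

Start with the groups at the reacting atoms. In `COC(=O)[C:7](C#N)=[N+:9]=[N-:6]`, C7 carries a methyl ester group and a cyano group, and its third neighbour is N9, the inner nitrogen of the diazo unit, with N6 at the outer end. N9 bears a formal positive charge and N6 a formal negative charge. In `FC(F)(F)[C:2]#[N:8]`, C2 carries a trifluoromethyl group and is triply bonded to N8. The first molecule is methyl cyanodiazoacetate, and the second is trifluoroacetonitrile. Written as one step, with the product on the right, this is `COC(=O)[C:7](C#N)=[N+:9]=[N-:6].FC(F)(F)[C:2]#[N:8]>>COC(=O)[C@:7]1(C#N)[N:9]=[N:6][N:8]=[C:2]1C(F)(F)F`. As drawn, from left to right, this step is a 1,3-dipolar cycloaddition of a diazo compound to a cyano group.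

The product, `COC(=O)[C@:7]1(C#N)[N:9]=[N:6][N:8]=[C:2]1C(F)(F)F`, is one neutral molecule holding a ring of five atoms: two carbons and three nitrogens in an unbroken chain. C7-C2 is a new bond, joining the diazo carbon to the carbon of the cyano group of trifluoroacetonitrile. N6-N8 is the other new bond, joining the outer diazo nitrogen to the nitrogen of that same cyano group. No bond is lost outright on the product side. C7-N9 drops to a single bond, and the formal charges on N9 and N6 are gone from the drawing. C2-N8 drops to a double bond. C7 now has four different neighbours, namely the ester carbon, the cyano carbon, N9 and C2, and the drawing gives it one configuration. The ester and cyano groups on C7 and the trifluoromethyl group on C2 sit on neighbouring ring atoms.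

Both levels are run on one set of geometries, from B3LYP-D3(BJ)/def2-SVP; the energies are electronic, in the gas phase; reaction energies are differences between the separate, relaxed molecules of the two sides. The reaction energy of this step is 3.8 kcal/mol at M06-2X/def2-TZVP, -1.7 kcal/mol at ωB97M-V/def2-TZVP; that is a shift of -5.5 kcal/mol; the two levels give the reaction energy opposite signs. Within the class, over 64 counted steps, the median shift is -4.5 kcal/mol, with eight of ten between -5.3 kcal/mol and -3.9 kcal/mol; not among those counted, this step lies under that span. On a further step of the class, the reaction energy at ωB97M-V/def2-TZVP is estimated as the one at M06-2X/def2-TZVP less 4.5 kcal/mol, usually to within 0.8 kcal/mol (how far that span reaches from its median); it is the shift's spread that the margin measures: how near either level comes to the true value is another matter. On this step: 3.8 kcal/mol less 4.5 kcal/mol gives -0.7 kcal/mol, against -1.7 kcal/mol at ωB97M-V/def2-TZVP; the difference, 1.0 kcal/mol, is outside the margin; without the median shift the two values lie 5.5 kcal/mol apart.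

How often such an estimate holds was counted on some computed cases of the class; for further cases it may hold less often.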